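`C1C[C:2]([CH3:8])=[C:5]([C:7](C2CC2)=[O:6])C1>>C1C[C:2](=[CH2:8])/[C:5](=[C:7](/C2CC2)[OH:6])C1`

`N#Cc1ccc([C:7]([C:5]2=[C:2]([CH3:8])CCC2)=[O:6])cc1>>N#Cc1ccc(/[C:7](=[C:5]2\CCC[C:2]2=[CH2:8])[OH:6])cc1`

The two reactions drawn here belong to one class: read from left to right, each is a [1,5] sigmatropic shift of hydrogen from a methyl group, cis to the carbonyl group, to the oxygen of an enone or enal, giving a dienol.

What stays the same in both reactions is the core: a cyclopentene ring with its double bond between C2 and C5, a methyl group (C8) on C2 and a ketone on C5. The ketone carbon is C7 and its oxygen is O6. In the cyclopropyl member and the 4-cyanophenyl member alike, the H8-O6 bond forms and the H8-C8 bond breaks. In the same step, C8-C2 rises to a double bond, C5-C7 rises to a double bond, C2-C5 drops to a single bond and C7-O6 drops to a single bond. The five-membered ring stays intact, and no carbon-carbon bond is made or cut.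

The one change is the group on C7. The cyclopropyl member carries a three-membered carbon ring there, attached through one of its carbons. The 4-cyanophenyl member carries a benzene ring, with the cyano group on the ring carbon opposite the one bonded to C7. Either group sits directly on C7, the next atom to O6, which takes up H8. C7 itself forms no new bond to a new partner and loses none, and its bond to the group stays single as drawn.

Each product has a hydroxyl group on C7, with C7 doubly bonded to ring atom C5, and a methylene end, C8, doubly bonded to ring atom C2.

Gaps of 1.0 kcal/mol or less are left uncalled; no structure is optimised anew in the solvent model: the geometries are the gas-phase ones; every barrier below is an electronic energy at B3LYP-D3(BJ)/def2-SVP; the two barriers have the same kind of zero: the reactant at its lowest located minimum.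

The cyclopropyl member's barrier stands at 29.6 kcal/mol and the 4-cyanophenyl member's at 26.8 kcal/mol in the gas phase: the two lie 2.8 kcal/mol apart, and the 4-cyanophenyl member has the lower barrier.

In a conductor-like polarizable continuum model of acetonitrile the calculation gives 30.8 kcal/mol for the cyclopropyl member and 28.0 kcal/mol for the 4-cyanophenyl member; the gap is 2.8 kcal/mol, and the lower barrier is the 4-cyanophenyl member's.

With the change of medium the cyclopropyl member's barrier moves by +1.2 kcal/mol and the 4-cyanophenyl member's by +1.2 kcal/mol; the gap, the 4-cyanophenyl member's barrier less the cyclopropyl member's, stays at -2.8 kcal/mol: unchanged to the tenth.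

With 199 pairs of 138 reactions of this class counted, a gap moves by 0.2 kcal/mol in the median where a barrier moves by 1.2 kcal/mol (sizes alone), and by 0.5 kcal/mol or less in eight pairs of ten; the order that is called in the gas phase, in 77 pairs, stands in the conductor-like model of acetonitrile in 65, is turned round in none and is too close to call in 12; this pair is one of those counted.

Turning to a further pair of the class, carry the gap over from the gas phase to the conductor-like model of acetonitrile unchanged and allow 0.5 kcal/mol, which covers eight cases of ten; a barrier by itself moves by 1.2 kcal/mol in the median, at least twice as far as a gap (0.2 kcal/mol); what is counted is what the change of medium does to a pair's gap, not the error of the continuum model.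

With 0.0 kcal/mol, the move of this pair's gap lies within the allowance of 0.5 kcal/mol; the order of the two holds, with the 4-cyanophenyl member the lower in the gas phase as in the conductor-like model of acetonitrile.

How often such an estimate holds was counted on some computed cases of the class; for further cases it may hold less often.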